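Groups at the reacting atoms first, read off this drawing: `[BH3-:5][NH3+:1].COC[C:9](c1cccc(Cl)c1)=[O:8]>>[BH2:5][NH2:1].COC[C@H:9](c1cccc(Cl)c1)[OH:8]`. As drawn, from left to right, this step is a transfer of two hydrogens from an amine borane to a carbonyl group.

Start with the carbonyl partner, `COC[C:9](=[O:8])c1cccc(Cl)c1`, a ketone. Its carbonyl carbon C9 bears three groups: O8 through a double bond, an aryl ring with a chlorine meta to the point of attachment, and a methoxymethyl group, joined to C9 through its methylene end. As drawn, C9 and O8 carry no hydrogen. The other partner is `[BH3-:5][NH3+:1]`. B5 and N1 are joined by a single bond; B5 bears three hydrogens and a formal negative charge, and N1 bears three hydrogens and a formal positive charge. Neither atom carries a carbon group. Of those six hydrogens, two react: H5 on B5 and H1 on N1.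

Four bonds to hydrogen are involved. H5 passes from boron to carbon: B5-H5 breaks and H5-C9 forms. H1 passes from nitrogen to oxygen: H1-N1 breaks and H1-O8 forms. The two hydrogens end up on the two atoms of the same carbonyl group, and C9-O8 drops to a single bond. The aryl ring and the methoxymethyl group have no bond on the list of changes.

On the product side, `COC[C@@H:9]([OH:8])c1cccc(Cl)c1` is a secondary alcohol: C9 is new as a stereocentre, drawn with one configuration and bearing the former H5, and O8 is now a hydroxyl oxygen bearing the former H1. In `[BH2:5][NH2:1]`, B5 and N1 each keep two hydrogens, and the formal charges are gone.

Gas phase, electronic energies, barriers from the complex of the two partners; the geometries come from B3LYP-D3(BJ)/def2-SVP. The two molecules first bind to a complex that lies 13.2 kcal/mol below them at B3LYP-D3(BJ)/def2-SVP; from the separated molecules the saddle point stands at 1.0 kcal/mol: the barriers here count from the complex, where the climb starts. Keep basis-set superposition in mind: with a double-zeta basis, partners that sit close use each other's basis functions, so the complex and the saddle point both come out a few kcal/mol too low relative to the separated molecules. At B3LYP-D3(BJ)/def2-SVP this step's barrier is 14.2 kcal/mol, at B3LYP-D3(BJ)/def2-TZVP 14.9 kcal/mol: a move by +0.7 kcal/mol. For that change the class's median is +1.4 kcal/mol over 155 steps computed alike; eight of ten lie between +0.7 kcal/mol and +1.9 kcal/mol; this step lies at the lower edge of that span. Add the class's median to a barrier at B3LYP-D3(BJ)/def2-SVP: in eight of ten or more of these steps the sum lay within 0.7 kcal/mol of the barrier at B3LYP-D3(BJ)/def2-TZVP; on a next step of the class allow for as much. For this step the sum is 15.6 kcal/mol and the barrier at B3LYP-D3(BJ)/def2-TZVP 14.9 kcal/mol: 0.7 kcal/mol apart, within the allowance; with nothing added the two barriers lie 0.7 kcal/mol apart; this step is itself among the 155 steps counted.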